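`C[Si](C)(C)[C:9]#[N+:1][O-:7].C[C:5]#[C:6]Br>>C[Si](C)(C)[c:9]1[n:1][o:7][c:5](C)[c:6]1Br`

`Clc1ccccc1[C:9]#[N+:1][O-:7].C[C:5]#[C:6]Br>>C[c:5]1[o:7][n:1][c:9](-c2ccccc2Cl)[c:6]1Br`

Each of the two reactions drawn here, read from left to right, is a 1,3-dipolar cycloaddition of a nitrile oxide to an alkyne.

The single change between the two structures is the group on C9: a trimethylsilyl group in the trimethylsilyl member, a 2-chlorophenyl group in the 2-chlorophenyl member. Each member pairs a nitrile oxide with the same alkyne, a propyne with bromine on its terminal carbon. In the nitrile oxide, C9 is triply bonded to N1, which carries the positive formal charge, and N1 is bonded to O7, which carries the negative one. In the alkyne, C5 carries a methyl group and C6 a bromine atom, and these two carbons share a triple bond. In both reactions two bonds form, C9-C6 and O7-C5, and none is drawn as breaking. C9-N1 and C6-C5, triple bonds in the reactants, stand as ring bonds in the product, and N1-O7 is part of the same ring. The changed group is attached directly to C9, an atom that gains a bond: silicon stands on C9 in the trimethylsilyl member, and a benzene ring carbon stands there in the 2-chlorophenyl member, with chlorine on the neighbouring ring carbon. The products are five-membered isoxazole rings, running O7, N1, C9, C6, C5, with the methyl group on C5 and bromine on C6; C9 keeps its group in each.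

The level and the medium stay the same throughout: B3LYP-D3(BJ)/def2-SVP, in the gas phase; both kinds of energy are computed on one set of geometries, optimised at B3LYP-D3(BJ)/def2-SVP, with the harmonic frequencies from there; a barrier means, for both members, the height above the separated molecules; gaps of 1.0 kcal/mol or less are left uncalled; the free energies are for 298.15 K, each molecule taken as an ideal gas at 1 atm; the free energy, unlike the electronic energy, counts that two separate molecules give up free motion to reach one saddle point.

For the trimethylsilyl member the barrier in electronic energy is 15.4 kcal/mol, for the 2-chlorophenyl member it is 11.2 kcal/mol, a gap of 4.2 kcal/mol with the 2-chlorophenyl member as the lower.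

The trimethylsilyl member comes to a barrier of 27.0 kcal/mol in free energy, the 2-chlorophenyl member to one of 23.3 kcal/mol; the gap is 3.7 kcal/mol, and the lower barrier is the 2-chlorophenyl member's.

The change from electronic energy to free energy moves the trimethylsilyl member's barrier by +11.6 kcal/mol and the 2-chlorophenyl member's by +12.1 kcal/mol; the gap, the 2-chlorophenyl member's barrier less the trimethylsilyl member's, goes from -4.2 kcal/mol to -3.7 kcal/mol: a move of 0.5 kcal/mol.

Among 182 counted pairs that 139 reactions of the class form, a gap moves by 0.6 kcal/mol in the median where a barrier moves by 12.2 kcal/mol (sizes alone), and by 1.2 kcal/mol or less in eight pairs of ten; 99 of the pairs have a gap that is called in electronic energy: in free energy the order is kept in 81 of these, turned round in 1 and too close to call in 17; this pair is among those counted.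

Turning to a further pair of the class, the gap in electronic energy carries over to free energy as it is, within 1.2 kcal/mol in eight cases of ten; a single barrier is another matter: its median move, 12.2 kcal/mol, is at least twice the gap's, 0.6 kcal/mol; what is counted is what the change of the kind of energy does to a pair's gap, not the error of the harmonic treatment.

Worked on this pair: a move of 0.5 kcal/mol, within the allowance of 1.2 kcal/mol; and the order stands: the lower barrier is the 2-chlorophenyl member's in electronic energy and in free energy.

How often such an estimate holds was counted on some computed cases of the class; for further cases it may hold less often.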